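Notes to self, starting at the reactant end of the path, with the two partners still drawn apart. The step as drawn: `C[C:9]#[N+:8][S-:6].CO[C@@H](C)[CH:7]=[O:3]>>CO[C@@H](C)[C@@H:7]1[C:9](C)=[N:8][S:6][O:3]1`. As drawn, from left to right, this step is a 1,3-dipolar cycloaddition of a nitrile sulfide to a carbonyl group. This way round is computed here as a rival to the other one; whether partners of these two kinds take it in an experiment is not said here.

Read the left side atom by atom. In `C[C:9]#[N+:8][S-:6]` a methyl group sits on C9, C9 is triple-bonded to N8, and N8 is joined to S6. The formal plus charge is on N8 and the formal minus charge is on S6. So the chain of three heavy atoms has C9 at one end and S6 at the other. In `CO[C@@H](C)[CH:7]=[O:3]` the carbonyl group is C7 double-bonded to O3. C7 carries one hydrogen and is joined to a stereocentre, which holds a methoxy group and a methyl group.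

Now the right side, `CO[C@@H](C)[C@H:7]1[O:3][S:6][N:8]=[C:9]1C`. The drawing holds a five-membered ring of two carbons, a nitrogen, a sulfur and an oxygen. Two bonds form: C9-C7 and S6-O3. C7-O3 drops to a single bond. C9-N8 is drawn triple on the left and double on the right. The methoxy-bearing stereocentre stays outside the ring, as a substituent on C7, and C9 keeps its methyl group.

Conventions for everything below: barriers are counted from the complex of the two partners; unless something else is named they are given in electronic energy, in the gas phase, at B3LYP-D3(BJ)/def2-SVP. Also, bond orders are Wiberg bond orders in the IAO basis.

How far apart are C9 and C7, and S6 and O3, near the start of the stretch? 2% into the stretch of the path in which the bonds change, the electronic energy at B3LYP-D3(BJ)/def2-SVP in the gas phase stands at 6.3 kcal/mol above the complex of the two partners; C9-C7 is 2.62 Å long (bond order 0.05), S6-O3 is 2.81 Å long (0.05).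

Next, the top of the path. Along the path the bonds change in one stage. Where does the transition state lie? The transition state lies at 48% of the stretch of the path in which the bonds change. What do C9-C7 and S6-O3 look like there? 48% into the stretch of the path in which the bonds change, the electronic energy at B3LYP-D3(BJ)/def2-SVP in the gas phase stands at 17.5 kcal/mol above the complex of the two partners; C9-C7 is 1.98 Å long (bond order 0.44), S6-O3 is 2.45 Å long (0.28). How does that place rate, going by the bonds? Judged by how far the bond changes have come, the transition state is early.

How high is this top? In the calculation the climb comes out as a 17.5 kcal/mol barrier in electronic energy above the complex of the two partners at B3LYP-D3(BJ)/def2-SVP in the gas phase. Beside it stands a 20.8 kcal/mol barrier in electronic energy above the complex of the two partners at ωB97M-V/def2-TZVP//B3LYP-D3(BJ)/def2-SVP in the gas phase.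

Back to the same two atom pairs: how long are C9-C7 and S6-O3 at the close of the stretch? 100% into the stretch of the path in which the bonds change, the electronic energy at B3LYP-D3(BJ)/def2-SVP in the gas phase stands at 4.9 kcal/mol below the complex of the two partners; C9-C7 is 1.55 Å long (bond order 0.95), S6-O3 is 1.91 Å long (0.76). At 100% of that stretch the path is not yet at its end: the energy there lies 5.3 kcal/mol above the minimum at the product end of the path. The calculation gives a reaction energy in electronic energy between the minima at the two ends of the path at B3LYP-D3(BJ)/def2-SVP in the gas phase that comes to -10.2 kcal/mol. B3LYP-D3(BJ)/def2-SVP puts this step's reaction energy too high: on the same geometries ωB97M-V/def2-TZVP gives -21.8 kcal/mol.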